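Which bonds have to be made and broken between the labelled atoms of `CC(=O)c1ccc([C:2]#[C:6][CH2:5][O:3][S@@:4](C)=O)cc1>>CC(=O)c1ccc([C:2](=[C:6]=[CH2:5])[S@:4](C)(=O)=[O:3])cc1`? The step drawn here, read from left to right, is a [2,3] rearrangement of a propargyl sulfinate to an allenyl sulfone. The bond to be made is C2-S4, which joins sulfur to the alkyne carbon that bears the aryl ring, and the bond to be broken is C5-O3. In the reactant `CC(=O)c1ccc([C:2]#[C:6][CH2:5][O:3][S@@:4](C)=O)cc1`, C5 is a methylene carbon with two hydrogens, bonded to O3 and to the alkyne carbon C6. O3 links that methylene to S4, and S4 also carries a methyl group and an oxo oxygen and is drawn with a defined configuration. C2, the other alkyne carbon, bears a benzene ring with an acetyl group para to C2. C6 has no hydrogen and no substituent, only its two carbon neighbours. In the product `[CH2:5]=[C:6]=[C:2](c1ccc(C(C)=O)cc1)[S:4](C)(=O)=[O:3]`, C6 stands between two double bonds: C2-C6 is a double bond where the reactant has a triple bond, and C6-C5 rises to a double bond from a single one. O3-S4 rises to a double bond, which leaves S4 with two oxo oxygens, a methyl group and C2 as its partners. At the saddle point the reacting atoms C2, C6, C5, O3 and S4 form a ring of five atoms. Every structure stays as optimised in the gas phase; a solvent model changes the energy alone; barriers are told in electronic energy, at B3LYP-D3(BJ)/def2-SVP; every barrier is taken from the reactant at its lowest located minimum. This step's barrier stands at 33.5 kcal/mol in the gas phase and at 32.2 kcal/mol in a conductor-like polarizable continuum model of toluene, and the shift is -1.3 kcal/mol. Among the steps counted for the class, 79 in all, eight of ten shifts lie from -1.6 kcal/mol to -0.7 kcal/mol, around a median of -1.0 kcal/mol; this step, itself counted, lies within that span. Turning to a further step of this class, take 1.0 kcal/mol off its barrier in the gas phase to estimate the one in the conductor-like model of toluene, plus or minus 0.6 kcal/mol, the farthest that the span runs from its median; the margin is as wide as the shift scatters in the class and says nothing of a model's accuracy; with 0.6 kcal/mol of margin on 1.0 kcal/mol, eight cases of ten share the sign of the shift, while its size runs from -1.6 kcal/mol to -0.7 kcal/mol. With this step's own numbers the rule reads 33.5 kcal/mol less 1.0 kcal/mol, or 32.5 kcal/mol; in the conductor-like model of toluene the calculation finds 32.2 kcal/mol, a distance of 0.3 kcal/mol, inside the margin; without the 1.0 kcal/mol of the rule the gap is 1.3 kcal/mol. A basis as small as def2-SVP describes oxidised sulfur poorly. B3LYP-D3(BJ)/def2-SVP puts this step's gas-phase barrier too high: on the same geometries ωB97M-V/def2-TZVP gives 27.1 kcal/mol.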